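What could the forecaster see, and what could it not? It saw the structures, the bonds that change, the level and the medium. It saw no number from the calculation. The reaction as drawn is `C[Se@@:2](=[O:7])[C:3](C)(C)[CH:6](C(F)F)C(F)F>>C[Se:2][OH:7].C[C:3](C)=[C:6](C(F)F)C(F)F`. The step drawn here, read from left to right, is a selenoxide syn elimination.

What can be read off the drawing? In the reactant, Se2 carries a methyl group and the double-bonded oxygen O7. C3 bears two methyl groups and is bonded to Se2. C6 is bonded to C3 and bears H6 and two difluoromethyl groups. On the way to the products H6-O7 forms, H6-C6 breaks and C3-Se2 breaks. C6-C3 rises to a double bond and Se2-O7 drops to a single bond.

How high should the barrier be? The forecaster reasoned that a fully substituted C3 should make the C3-Se2 bond weak. It reasoned that the two difluoromethyl groups should make C6 electron-poor and destabilize the developing double bond. The forecaster argued that these two effects would pull the barrier in opposite ways. It judged the height from their balance. What should the transition state look like? The forecaster pictured the C3-Se2 bond as stretched. It pictured H6 roughly midway between C6 and O7, with H6-O7 partly formed. It reasoned that the forming and breaking bonds would each have come about equally far, so that the transition state should be central.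

Now each of these has to be tested. Is the top of the path a true saddle point? The optimised structure has a single imaginary frequency of 1176i cm-1, and the path runs in one stage.

Before any energy can mean something, its reference has to be fixed. Unless something else is named, barriers are counted from the reactant at its lowest located minimum and given in electronic energy, in the gas phase, at ωB97M-V/def2-TZVP//B3LYP-D3(BJ)/def2-SVP. For the overall change the calculation has a -1.2 kcal/mol reaction energy at ωB97M-V/def2-TZVP//B3LYP-D3(BJ)/def2-SVP in the gas phase, in electronic energy, between the separate, relaxed molecules of the two sides. For the climb it gives an 18.9 kcal/mol barrier at ωB97M-V/def2-TZVP//B3LYP-D3(BJ)/def2-SVP in the gas phase, in electronic energy, above the reactant at its lowest located minimum. The blind forecast of 24.0 kcal/mol for the barrier in electronic energy above the reactant at its lowest located minimum at ωB97M-V/def2-TZVP//B3LYP-D3(BJ)/def2-SVP in the gas phase turned out 5.1 kcal/mol too high.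

How far does the carbon-selenium bond stretch? The computed path starts with C3-Se2 measuring 2.09 Å at the reactant end of the path, and the saddle point has C3-Se2 measuring 2.43 Å at the transition state. The forecast of 2.40 Å for C3-Se2 turned out 0.03 Å too short, which counts as a hit.

H6 has two partners to ask about. Its old bond shows H6-C6 measuring 1.11 Å at the reactant end of the path, and next comes H6-C6 measuring 1.36 Å at the transition state. Its new bond ends with H6-O7 measuring 0.97 Å at the product end of the path, and on the way there the saddle point has H6-O7 measuring 1.25 Å at the transition state. The forecast of 1.30 Å for H6-O7 turned out 0.05 Å too long, which counts as a hit. One angle fixes how these atoms are arranged: the optimised structure has an angle H6-C6-C3-Se2 of -4° at the transition state.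

Lengths alone cannot say how far each bond has come, so a second measure is needed. The charges are IAO charges and the bond orders are of Wiberg's kind, in the IAO basis, at B3LYP-D3(BJ)/def2-SVP. What happens at selenium and oxygen? The calculation assigns Se2 with a charge of 1.03 e at the reactant end of the path, then Se2 with a charge of 0.75 e at the transition state. The oxygen goes with O7 with a charge of -0.85 e at the reactant end of the path, then O7 with a charge of -0.71 e at the transition state. The two bonds that the list of drawn changes leaves aside have a C6-C3 bond order of 1.20 and an Se2-O7 bond order of 1.07.

And the three bonds that form and break? H6-O7 stands at 48% of its change in bond order, and H6-C6 stands at 48% of its change in bond order. C3-Se2 stands at 34% of its change in bond order. On average the three forming and breaking bonds stand at 43% of their change in bond order, and the structure has a synchronicity of 0.89 at the transition state. H6-O7 and H6-C6 are about equally far along at the transition state, and along the path H6-O7 and H6-C6 change together.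

What moves in the imaginary mode itself? H6-O7 makes up 50% of the stretching of the three forming and breaking bonds in the imaginary mode, and H6-C6 makes up 50% of the stretching of the three forming and breaking bonds in the imaginary mode. C3-Se2 makes up 0% of the stretching of the three forming and breaking bonds in the imaginary mode.

That leaves the look of the saddle point as a whole. The blind forecast that the transition state would be central holds: the saddle point is central.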